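`Fc1ccc([N:9]=[N+:8]=[N-:4])cc1.OC[C:3]#[CH:1]`

Question: when the group on C3 is varied in the ring closure of an aryl azide with a terminal alkyne, which quantity changes from member to member along with the barrier?

Take the hydroxymethyl member and the ethoxy member first, drawn as `Fc1ccc([N:9]=[N+:8]=[N-:4])cc1.OC[C:3]#[CH:1]>>OC[c:3]1[n:4][n:8][n:9](-c2ccc(F)cc2)[cH:1]1` and `Fc1ccc([N:9]=[N+:8]=[N-:4])cc1.CCO[C:3]#[CH:1]>>CCO[c:3]1[n:4][n:8][n:9](-c2ccc(F)cc2)[cH:1]1`. Both start from the same azide, `Fc1ccc([N:9]=[N+:8]=[N-:4])cc1`. Read along its chain, N9 is bonded to the fluorophenyl ring, N8 stands in the middle with the formal positive charge, and N4 stands at the end with the formal negative charge. The alkynes are `[CH:1]#[C:3]CO` and `[CH:1]#[C:3]OCC`. In each, a triple bond joins C1 to C3, C1 carries hydrogen and C3 carries the group.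

In both drawn reactions two bonds form, N9-C1 and N4-C3. N8 takes part in neither of them, and nothing leaves: every atom of both molecules ends up in the product. Each product, `OCc1cn(-c2ccc(F)cc2)nn1` and `CCOc1cn(-c2ccc(F)cc2)nn1`, holds a ring of five atoms, three nitrogens and two carbons, and the formal charges of the azide are gone from the drawing.

The two remaining members keep the same azide and the same two new bonds: the ethyl member with `C#CCC` and the bromo member with `C#CBr`. All four are drawn with the same orientation, N9 going to the carbon with hydrogen and N4 to the carbon with the group.

What differs therefore sits in one place, directly on C3, one of the two carbons that take up a new bond. The atom attached to C3 sorts the members into three groups. It is a carbon in the ethyl and hydroxymethyl members, an oxygen in the ethoxy member and a bromine in the bromo member. The hydroxymethyl member also contains an oxygen, but a methylene carbon stands between that oxygen and C3.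

Three questions are open. How high is each climb? Does the reaction energy change along with it? And what happens at the saddle point, in the N4-C3 distance and in the charge on C3?

An energy scale comes in here: here the level is ωB97M-V/def2-TZVP//B3LYP-D3(BJ)/def2-SVP in the gas phase, energies are told in electronic energy and a barrier is measured from the separated molecules, save where something else is named. In rising order of the barrier in electronic energy above the separated molecules at ωB97M-V/def2-TZVP//B3LYP-D3(BJ)/def2-SVP in the gas phase: the hydroxymethyl member, 18.6 kcal/mol; the ethyl member, 20.3 kcal/mol, and the bromo member, 20.7 kcal/mol, about the same; the ethoxy member, 22.6 kcal/mol. The four climbs span a range of 4.0 kcal/mol between the lowest and the highest value of the barrier in electronic energy above the separated molecules at ωB97M-V/def2-TZVP//B3LYP-D3(BJ)/def2-SVP in the gas phase in the series.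

Now the energy of the whole reaction, from the two open molecules to the closed ring. The computed values come out in rising order of the reaction energy in electronic energy between the separate, relaxed molecules of the two sides at ωB97M-V/def2-TZVP//B3LYP-D3(BJ)/def2-SVP in the gas phase: the ethoxy member, -79.4 kcal/mol; the bromo member, -75.5 kcal/mol; the hydroxymethyl member, -73.6 kcal/mol; the ethyl member, -71.6 kcal/mol. Does the reaction energy go along with the barrier here?

Among the four members, in four of the five pairs that differ in both, the lower barrier in electronic energy above the separated molecules at ωB97M-V/def2-TZVP//B3LYP-D3(BJ)/def2-SVP in the gas phase goes with the higher reaction energy between the separate, relaxed molecules of the two sides, in the other one with the lower.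

The next place to look is the saddle point. For what comes now, the charges are IAO charges and the bond orders are of Wiberg's kind, in the IAO basis, at B3LYP-D3(BJ)/def2-SVP. Where on the path does the saddle point stand? The transition state is early in all four members.

Which of the two new bonds has the shorter distance in the two members taken at the start? For that pair, N9-C1 at the transition state of the hydroxymethyl member, 2.21 Å, is longer than N4-C3, 2.17 Å, while N9-C1 at the transition state of the ethoxy member, 2.20 Å, is shorter than N4-C3, 2.27 Å.

A distance is one measure of a new bond, and its progress on its own scale is another. How far has each bond come in each member? N4-C3 and N9-C1 are about equally far along at the transition state of the hydroxymethyl member, and at the transition state of the ethoxy member, N9-C1 and N4-C3 are about equally far along. Likewise, at the transition state of the ethyl member, N4-C3 and N9-C1 are about equally far along, and N9-C1 and N4-C3 are about equally far along at the transition state of the bromo member.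

Now the bond that ends at the carbon with the group, across all four members. The optimised structures line up in rising order of the length of N4-C3 at the transition state: the ethyl member, 2.15 Å, and the hydroxymethyl member, 2.17 Å, about the same; the bromo member, 2.21 Å; the ethoxy member, 2.27 Å. Does the N4-C3 distance go along with the barrier here?

Among the four members, in every pair that differs in both, the lower barrier in electronic energy above the separated molecules at ωB97M-V/def2-TZVP//B3LYP-D3(BJ)/def2-SVP in the gas phase goes with the shorter N4-C3 distance at the transition state; in one further pair the barrier differs though that distance does not.

Charges come next, and the atom to begin with is C3, the carbon that carries the group. The calculation places the four members in rising order of the charge on C3 at the transition state: the bromo member, -0.18 e; the hydroxymethyl member, -0.05 e; the ethyl member, -0.02 e; the ethoxy member, 0.13 e. Does the charge on C3 go along with the barrier here?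

Among the four members, in four of the five pairs that differ in both, the lower barrier in electronic energy above the separated molecules at ωB97M-V/def2-TZVP//B3LYP-D3(BJ)/def2-SVP in the gas phase goes with the more negative charge on C3 at the transition state, in the other one with the more positive.

C1, the carbon that carries hydrogen, is the next atom to ask about. In the calculation the members stand in rising order of the charge on C1 at the transition state: the ethoxy member, -0.27 e; the ethyl member, -0.20 e, and the bromo member, -0.19 e, and the hydroxymethyl member, -0.18 e, about the same.

That leaves the two nitrogens that take up the new bonds, N9 and N4. The hydroxymethyl member has -0.17 e on N9 at the transition state of the hydroxymethyl member and -0.17 e on N4. The ethoxy member has -0.16 e on N9 at the transition state of the ethoxy member and -0.18 e on N4. The ethyl member has -0.18 e on N9 at the transition state of the ethyl member and -0.15 e on N4. The bromo member has -0.17 e on N9 at the transition state of the bromo member and -0.13 e on N4.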